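`CCOC(=O)[N-:9]/[N+:3](C)=[N:8]/C.C[C:2]#[CH:7]>>CCOC(=O)[N:9]1[N:3](C)[N:8](C)[CH:7]=[C:2]1C`

`C/[N:8]=[N+:3](\C)[N-:9]c1ccccc1.C[C:2]#[CH:7]>>C[N:8]1[N:3](C)[N:9](c2ccccc2)[C:2](C)=[CH:7]1`

Taken from left to right as drawn, the one reaction is a 1,3-dipolar cycloaddition of an azimine to an alkyne and so is the other.

Note to self: one thing differs between the two drawings, the group on N9, which is ethoxycarbonyl in the ethoxycarbonyl member and phenyl in the phenyl member. Left-hand side, each member: two separate molecules, an open-chain azimine and the alkyne. The azimine chain runs N9, N3, N8. N9 carries the formal negative charge, N3 carries the formal positive charge, and N3 and N8 are joined by a double bond. The alkyne has its triple bond between C7, which bears a hydrogen, and C2, which bears a methyl group. Right-hand side, each member: one neutral molecule, a five-membered ring of N9, N3, N8, C7 and C2. Two bonds are new, in both members: N8-C7 forms at the hydrogen-bearing alkyne carbon, and N9-C2 forms at the methyl-bearing one. No bond is gone outright. N8-N3 drops to a single bond, and C7-C2 is a double bond on the right-hand side, where the left-hand side has it triple. The changed group sits directly on N9 on both sides: on the charged end of the azimine at the left, on a ring nitrogen at the right. N9 is itself an atom of the new bond N9-C2.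

Right-hand side less left-hand side, taken between the separate, relaxed molecules of the two sides: that is either member's reaction energy; a difference of 1.0 kcal/mol or less is too close to call; above that, the lower reaction energy is the more negative or less positive one; the four reaction energies are electronic energies, computed for the gas phase; reactants and products keep the structures optimised at B3LYP-D3(BJ)/def2-SVP, at whichever level their energy is computed.

At M06-2X/def2-TZVP the reaction energy of the ethoxycarbonyl member is -60.7 kcal/mol and that of the phenyl member -60.8 kcal/mol; with a difference of 0.1 kcal/mol no lower member is named.

For the reaction energy at ωB97M-V/def2-TZVP the calculation returns -62.3 kcal/mol for the ethoxycarbonyl member and -63.8 kcal/mol for the phenyl member; the difference comes to 1.5 kcal/mol, and the lower value belongs to the phenyl member.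

On paper, the phenyl member's reaction forwards and the ethoxycarbonyl member's backwards add up to an exchange, whose energy is the phenyl member's reaction energy less the ethoxycarbonyl member's.

From M06-2X/def2-TZVP to ωB97M-V/def2-TZVP, -1.6 kcal/mol is the shift of the ethoxycarbonyl member's reaction energy and -3.0 kcal/mol that of the phenyl member's: the difference goes from -0.1 kcal/mol to -1.5 kcal/mol, a change of 1.4 kcal/mol.

For 570 pairs from 377 reactions of the class, a reaction energy shifts by 2.8 kcal/mol in the median, a difference by 0.3 kcal/mol (sizes only); eight in ten differences change by 0.7 kcal/mol at most; a lower member is named at M06-2X/def2-TZVP in 473 pairs; at ωB97M-V/def2-TZVP that member stays lower in 444, gives way in none, and the call is too close in 29; this pair was itself counted.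

Looking ahead to the next pair of this class, carry the difference at M06-2X/def2-TZVP over unchanged; eight times out of ten the difference at ωB97M-V/def2-TZVP lies within 0.7 kcal/mol of that; in 444 of the 473 ranked pairs the lower member stays the same; the 0.3 kcal/mol of a difference compares with 2.8 kcal/mol for a reaction energy on its own: at least double; the 0.7 kcal/mol reflects how the differences scatter, not how accurate either level is.

This pair's own difference changes by 1.4 kcal/mol between the two settings, outside the rule's 0.7 kcal/mol; at M06-2X/def2-TZVP no lower member can be named, while at ωB97M-V/def2-TZVP the phenyl member lies lower.

How often such an estimate holds was counted on some computed cases of the class; for further cases it may hold less often.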